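Start with the bonds that have to be made and changed, and read their labels off this reaction: `O=[C:8]=[CH:6]F.FC(F)[CH:9]=[O:1]>>O=[C:8]1[C@H:6](F)[C@H:9](C(F)F)[O:1]1`. As drawn, from left to right, this step is a [2+2] cycloaddition of a ketene with a carbonyl compound to a beta-lactone. Which bonds are new? You need two of them, C6-C9 and C8-O1. And what becomes of the double bonds already there? C6-C8 drops to a single bond, and C9-O1 drops to a single bond. As drawn, each of those two pairs of atoms stays joined, so no bond on this list breaks outright.

Now take the molecules one at a time. The ketene is fluoroketene, `O=[C:8]=[CH:6]F`. Its carbon C8 has two double bonds, one to an unlabelled oxygen and one to C6, and it bears nothing else. C6 bears one fluorine and one hydrogen. What is the partner? It is difluoroacetaldehyde, `FC(F)[CH:9]=[O:1]`. Its carbonyl carbon C9 is double-bonded to O1 and bears one hydrogen and a difluoromethyl group.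

Which atom meets which? Carbon C6 of the ketene meets the aldehyde carbon C9, and C8 meets O1. Which oxygen ends up on C8 as the new ring member? It is O1, the aldehyde's oxygen, and the unlabelled oxygen stays out of the list of changing bonds.

What is new in the product, `O=[C:8]1[C@H:6](F)[C@H:9](C(F)F)[O:1]1`? It has a four-membered ring of C6, C9, O1 and C8, with the unlabelled oxygen as a carbonyl group on C8. C6 and C9 are now stereocentres, with the configuration as drawn.

On geometries from B3LYP-D3(BJ)/def2-SVP throughout: electronic energies in the gas phase, with barriers from the separated molecules. This step's barrier is 13.5 kcal/mol at M06-2X/def2-TZVP and 12.3 kcal/mol at ωB97M-V/def2-TZVP: it moves by -1.2 kcal/mol. That move has a median of -0.9 kcal/mol in its class (357 steps computed alike) and runs from -1.3 kcal/mol to 0.0 kcal/mol in eight of ten: this step lies inside that span. In eight of ten or more of these steps the class's median, added to the barrier at M06-2X/def2-TZVP, gave the barrier at ωB97M-V/def2-TZVP to within 0.9 kcal/mol: on a next step of the class computed alike allow for that much. This step's own sum, 12.6 kcal/mol, misses its barrier at ωB97M-V/def2-TZVP by 0.3 kcal/mol: within the allowance.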